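Which bonds have to be made and broken in `C[Si:1](C)(C)[N:7](c1ccoc1)[CH:2]=[O:9]>>C[Si:1](C)(C)[O:9]/[CH:2]=[N:7]/c1ccoc1`? Si1-O9 forms and Si1-N7 breaks. In the same step N7-C2 gains double-bond character and C2-O9 drops to a single bond. The silicon keeps its three methyl groups throughout, and N7 keeps the five-membered ring with its one oxygen. Silicon moves from N7 to O9, and these two atoms are both bonded to C2.

As drawn, from left to right, this step is a 1,3-shift of a silyl group from nitrogen to oxygen.

How high is the saddle point between the two structures, and what does that height depend on? Any answer needs a convention for the count. Energies are given in electronic energy at ωB97M-V/def2-TZVP//B3LYP-D3(BJ)/def2-SVP in the gas phase, unless something else is named, and a barrier is counted from the reactant at its lowest located minimum. The calculation places the saddle point at a barrier of 19.5 kcal/mol in electronic energy above the reactant at its lowest located minimum at ωB97M-V/def2-TZVP//B3LYP-D3(BJ)/def2-SVP in the gas phase.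

Is there a second place to start the count? The reactant here is a single molecule, and the path has an end point of its own on that side. That end offers a separate zero, and the calculation has a barrier of 19.5 kcal/mol in electronic energy above the minimum at the reactant end of the path at ωB97M-V/def2-TZVP//B3LYP-D3(BJ)/def2-SVP in the gas phase.

What becomes of the height when the geometries stay as they are and the method of the energy changes? With the saddle point and the minima on both sides kept as optimised at B3LYP-D3(BJ)/def2-SVP, the barrier in electronic energy above the reactant at its lowest located minimum in the gas phase comes to 20.6 kcal/mol at B3LYP-D3(BJ)/def2-SVP, 19.8 kcal/mol at B3LYP-D3(BJ)/6-31G(d), 20.5 kcal/mol at B3LYP-D3(BJ)/def2-TZVP, 20.6 kcal/mol at M06-2X/def2-TZVP and 19.5 kcal/mol at ωB97M-V/def2-TZVP. Each of these can also be set against the method that produced the geometries. First, going from B3LYP-D3(BJ)/def2-SVP to B3LYP-D3(BJ)/6-31G(d)//B3LYP-D3(BJ)/def2-SVP, in electronic energy in the gas phase, moves the barrier, counted from the reactant at its lowest located minimum, by 0.8 kcal/mol, which counts as about the same. Next, going from B3LYP-D3(BJ)/def2-SVP to B3LYP-D3(BJ)/def2-TZVP//B3LYP-D3(BJ)/def2-SVP, in electronic energy in the gas phase, moves the barrier, counted from the reactant at its lowest located minimum, by 0.1 kcal/mol, which counts as about the same. A change of method gives the third: going from B3LYP-D3(BJ)/def2-SVP to M06-2X/def2-TZVP//B3LYP-D3(BJ)/def2-SVP, in electronic energy in the gas phase, moves the barrier, counted from the reactant at its lowest located minimum, by 0.0 kcal/mol, which counts as about the same.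

Does a continuum around the molecule move the saddle point? Going from the gas phase to a conductor-like polarizable continuum model of acetonitrile at B3LYP-D3(BJ)/def2-SVP, in electronic energy, moves the barrier, counted from the reactant at its lowest located minimum, by 0.6 kcal/mol, which counts as about the same. Next, going from the gas phase to the SMD (solvation model based on density) continuum model of acetonitrile at B3LYP-D3(BJ)/def2-SVP, in electronic energy, moves the barrier, counted from the reactant at its lowest located minimum, by 0.2 kcal/mol, which counts as about the same. For the other liquid, going from the gas phase to a conductor-like polarizable continuum model of toluene at B3LYP-D3(BJ)/def2-SVP, in electronic energy, moves the barrier, counted from the reactant at its lowest located minimum, by 0.3 kcal/mol, which counts as about the same. Finally, going from the gas phase to the SMD (solvation model based on density) continuum model of toluene at B3LYP-D3(BJ)/def2-SVP, in electronic energy, moves the barrier, counted from the reactant at its lowest located minimum, by 0.2 kcal/mol, which counts as about the same.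

Where does the step lead? The far end of the path is `C[Si:1](C)(C)[O:9]/[CH:2]=[N:7]/c1ccoc1`, with silicon now on O9 and a double bond between N7 and C2. The geometry's own method has a reaction energy in electronic energy between the minima at the two ends of the path at B3LYP-D3(BJ)/def2-SVP in the gas phase that comes to 2.3 kcal/mol. The calculation ends with a reaction energy in electronic energy between the minima at the two ends of the path at ωB97M-V/def2-TZVP//B3LYP-D3(BJ)/def2-SVP in the gas phase that comes to 1.4 kcal/mol.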